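How high is the barrier for this ring? The drawing comes first: `C(CN[C:5](=O)[C@@H:8]1[CH2:4][CH2:3][CH2:6][CH2:7][C@H:1]1[c:2]1ccccc1-c1ccc(cc1)SC)#N`. Atoms C1-C7-C6-C3-C4-C8 form the moving ring, and the bond C8-C1 completes it. No bond forms or breaks: this is a cyclohexane ring leaving its chair. C1 and C8 are the substituted ring atoms, while C7, C6, C3 and C4 are methylene carbons. C1 is bonded to C2, a benzene ring carbon, and the next carbon of that ring carries another benzene ring with a methylthio group opposite the link. C8 is bonded to the amide carbon C5, whose nitrogen carries a cyanomethyl tail. These groups stay outside the moving part. A neural network potential named OrbMol v2 supplied energies and geometries.

The forecaster began from the unsubstituted ring, which had to pass through a strained half-chair-like region with several ring torsions nearing eclipsing before it relaxed into the flexible twist-boat. The groups on C1 and C8 started gauche to each other, and the forecaster judged that a twist-boat could keep both roughly pseudo-equatorial without forcing a severe new axial clash. Flattening around C1-C8 during the climb was expected to press the aryl group at C2 against the amide carbonyl at C5 (a mistake, since flattening there moves these trans groups apart) and against neighbouring ring hydrogens, which pointed to a barrier slightly above the parent's. Rotation of the aryl group and a swing of the amide about C8-C5 were thought to relieve much of that strain. The methylthio-bearing ring and the cyanomethyl tail seemed to matter little, apart from possible gas-phase contacts. In the twist-boat, attraction between the biaryl unit and the amide, or a contact of the amide hydrogen with the aromatic cloud, might partly offset the added crowding. The forecaster therefore committed to a barrier just above the parent value and an end form near the parent's energy.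

In the chair, C2 on C1 is equatorial and C5 on C8 is equatorial. A chair stands at the start and a twist-boat at the end. At the top of the barrier the ring's puckering amplitude comes to 0.59 Å; it is 0.58 Å in the chair and 0.79 Å in the twist-boat. Barriers start from the starting minimum, in gas-phase electronic energy, unless said otherwise. The ring crosses a 10.9 kcal/mol barrier in electronic energy. The barrier comes from a single starting conformer. On the barrier in electronic energy the forecaster named 11.2 kcal/mol, which is 0.3 kcal/mol too high. Counted from the start, the final form is 5.2 kcal/mol higher in electronic energy. The forecast of 5.6 kcal/mol for the end minus the start in electronic energy ended up 0.4 kcal/mol too high. The profile also holds a return barrier of 5.7 kcal/mol in electronic energy. The potential stands in for ωB97M-V in def2-TZVPD. The thermal correction gives 11.0 kcal/mol as the free energy of activation at 298 K (low modes after Grimme). In free energy at 298 K the end lies at 4.9 kcal/mol against the start. The step stops before the inverted chair, which was not computed.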